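The ring of atoms in which the bonds change comes from the reaction `CC(C)/[CH:4]=[S+:3]/[O-:2].C[C:7](C(F)(F)F)=[CH2:8]>>CC(C)[C@@H:4]1[S:3][O:2][C@:7](C)(C(F)(F)F)[CH2:8]1`: at the transition state C4, S3, O2, C7 and C8 make up a ring of five atoms, and the shape of that transition state is exo. Three of these atoms belong to `CC(C)/[CH:4]=[S+:3]/[O-:2]`. There S3 is the middle atom of a three-atom unit: it is joined to C4 by a double bond and to O2 by a single bond, S3 bears a formal positive charge and O2 a formal negative charge. C4 carries an isopropyl group and one hydrogen. The other two atoms belong to the alkene `[CH2:8]=[C:7](C)C(F)(F)F`. Its C8 is a methylene end, and its C7 carries a methyl group and the trifluoromethyl group. The two ends of the three-atom unit are C4 and O2; the two ends of the alkene are C8 and C7. As the labels pair them, C4 meets the methylene end and O2 meets the carbon with the two substituents. Two bonds form in the same step: C4-C8 closes one side and O2-C7 closes the other. C4-S3 drops to a single bond, and C8-C7 drops to a single bond. No bond breaks, so every atom keeps the neighbours it brought along. The product `CC(C)[C@H:4]1[CH2:8][C@@:7](C)(C(F)(F)F)[O:2][S:3]1` is drawn as a saturated five-membered ring running from C4 through S3, O2, C7 and C8 back to C4, with a formal charge on neither S3 nor O2. The isopropyl group stays on C4, and the methyl and trifluoromethyl groups stay on C7. All of these changes pass through one saddle point.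

No structure was relaxed in a solvent: each number there rests on single points at the gas-phase geometries and is set against the gas phase; energies are electronic, at B3LYP-D3(BJ)/def2-SVP, the barrier counted from the complex of the two partners; 0.5 kcal/mol or less counts as about the same. The calculation assigns this step a barrier of 15.1 kcal/mol in the gas phase. For acetonitrile, the conductor-like model lowers the barrier by 0.1 kcal/mol; SMD lowers it by 0.8 kcal/mol: the first counts as about the same as in the gas phase. For toluene, the conductor-like model lowers the barrier by 0.1 kcal/mol; SMD lowers it by 0.4 kcal/mol: both count as about the same as in the gas phase. Between the two solvents in the conductor-like model the barrier differs by 0.0 kcal/mol, which counts as about the same. The charges are IAO charges. The labelled atoms are C4, S3 and O2 of the three-atom unit and C7 and C8 of the alkene: at them C4-C8 and O2-C7 are the new bonds, C4-S3 and C8-C7 drop to single bonds, and S3-O2 is drawn single on both sides. At the transition state the labelled atoms bear 0.35 e less charge, signs aside, than at the reactant end of the path. Of every 100 steps computed alike whose labelled atoms bear over 0.10 e less charge, signs aside, at the transition state, acetonitrile in the conductor-like model lowers the barrier in 31, leaves it about the same in 35 and raises it in 34: this step is one of the 35 with about the same barrier; in SMD acetonitrile lowers this step's barrier. Endo and exo go by the alkene's methyl group here, and not by its trifluoromethyl group. The def2-SVP basis is too small for the bonds of oxidised sulfur. B3LYP-D3(BJ)/def2-SVP puts this step's gas-phase barrier too low: on the same geometries ωB97M-V/def2-TZVP gives 22.4 kcal/mol.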